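The bonds to be made and broken are read off the reaction as drawn, `C[C:3](=O)[CH:5](C)/[N:6]=[CH:2]\O>>C[C:3](=O)[CH:2](O)/[N:6]=[CH:5]\C`: C2-C3 forms and C3-C5 breaks. By its class are meant the steps of two public data sets, computed anew, that share its pattern of bonds formed, broken and changed in order between the same elements. The reactant is an open chain with no ring and no formal charge. C3 is the carbonyl carbon of an acetyl group: it carries a doubly bonded oxygen and a methyl group, and its third bond goes to C5. C5 is a saturated carbon with four different neighbours: C3, a methyl group, one hydrogen and N6. N6 carries no hydrogen; it is singly bonded to C5 and doubly bonded to C2. C2 carries one hydrogen and a hydroxyl group, and the carbon-nitrogen double bond therefore ends at a carbon that also bears oxygen. Four atoms take part in the change of bonds, C2, C3, C5 and N6, and at the saddle point these reacting atoms form a ring of four atoms. The atom that changes partners is C3, and the acetyl group stays whole through the step. C2 and C5, the two carbons between which it passes, have N6 standing between them in reactant and product alike. As drawn, no bond to hydrogen or to oxygen changes. In the product, C5-N6 rises to a double bond and C2-N6 drops to a single bond. C2 now bears the acetyl group beside its hydroxyl group and its hydrogen, and C5, with its methyl group and its hydrogen, is the carbon of the new carbon-nitrogen double bond. Electronic energies in the gas phase, barriers from the minimum at the reactant end of the path; both levels on geometries from B3LYP-D3(BJ)/def2-SVP. From M06-2X/def2-TZVP to ωB97M-V/def2-TZVP this step's barrier goes from 74.6 kcal/mol to 77.6 kcal/mol: by +3.0 kcal/mol. Its class, 135 steps computed alike, has a median of +0.7 kcal/mol for that change, with eight of ten from -1.7 kcal/mol to +2.5 kcal/mol: this step lies over the upper end of that span. In eight of ten or more of these steps the class's median, added to the barrier at M06-2X/def2-TZVP, gave the barrier at ωB97M-V/def2-TZVP to within 2.4 kcal/mol: on a next step of the class computed alike allow for that much. On this step itself 74.6 kcal/mol with the median added gives 75.3 kcal/mol, 2.3 kcal/mol from the 77.6 kcal/mol at ωB97M-V/def2-TZVP: within that allowance; the allowance is the longer of the span's two sides, so a step beyond the span's nearer end can still lie within the allowance; without the median added the miss is 3.0 kcal/mol; this step is one of the 135 steps counted.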